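Let us stand at the board and begin with the drawing: `CCO[C:8]1=[CH:4][C:2](=O)[CH2:7]1>>CCO[C:8]([CH:4]=[C:2]=O)=[CH2:7]`. On the left we have a four-membered ring of C2, C4, C8 and C7. C2 carries the carbonyl oxygen. C8 carries the ethoxy group and is double-bonded to C4, which bears one hydrogen. C7, the methylene carbon, lies between C8 and C2. So the ring bond that goes, C2-C7, joins the carbonyl carbon to that methylene carbon.

Now we look across to the right. C2-C7 breaks and the ring is gone. C2-C4 rises to a double bond, and C2 keeps its oxygen. C8-C7 rises to a double bond, which leaves C7 as a methylene end on C8. C4-C8 drops to a single bond. The ethoxy group stays on C8 throughout.

As drawn, from left to right, this step is an electrocyclic ring opening of a cyclobutenone to a vinylketene.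

We take the saddle point and the minima on both sides as optimised at B3LYP-D3(BJ)/def2-SVP, and each other level here is a single point on those geometries. How high is the saddle point above the reactant at each level? And how do the two ends of the path stand at each level?

Unless something else is named, an energy here is an electronic energy at B3LYP-D3(BJ)/def2-SVP in the gas phase and a barrier is counted from the reactant at its lowest located minimum. We begin with the level of the geometries themselves. For the opening of the ring, the calculation gives a 24.0 kcal/mol barrier in electronic energy above the reactant at its lowest located minimum at B3LYP-D3(BJ)/def2-SVP in the gas phase. The first single point brings a 28.2 kcal/mol barrier in electronic energy above the reactant at its lowest located minimum at M06-2X/6-31G(d)//B3LYP-D3(BJ)/def2-SVP in the gas phase. The second single point brings a 27.1 kcal/mol barrier in electronic energy above the reactant at its lowest located minimum at M06-2X/6-311+G(d,p)//B3LYP-D3(BJ)/def2-SVP in the gas phase.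

Now the two ends of the path, taken in the same order. For the ring and the open chain, the computed result is a reaction energy that comes to 0.6 kcal/mol in electronic energy between the reactant and the product, each at its lowest located minimum at B3LYP-D3(BJ)/def2-SVP in the gas phase. The first single point yields a reaction energy that comes to 3.7 kcal/mol in electronic energy between the reactant and the product, each at its lowest located minimum at M06-2X/6-31G(d)//B3LYP-D3(BJ)/def2-SVP in the gas phase. The second single point yields a reaction energy that comes to 1.4 kcal/mol in electronic energy between the reactant and the product, each at its lowest located minimum at M06-2X/6-311+G(d,p)//B3LYP-D3(BJ)/def2-SVP in the gas phase.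

We return to the saddle point and write the barriers as shifts, again in the same order. Set against B3LYP-D3(BJ)/def2-SVP, M06-2X/6-31G(d)//B3LYP-D3(BJ)/def2-SVP raises the barrier, counted from the reactant at its lowest located minimum, by 4.2 kcal/mol; both barriers are in electronic energy in the gas phase. Taking the second single point in the same way, set against B3LYP-D3(BJ)/def2-SVP, M06-2X/6-311+G(d,p)//B3LYP-D3(BJ)/def2-SVP raises the barrier, counted from the reactant at its lowest located minimum, by 3.1 kcal/mol; both barriers are in electronic energy in the gas phase.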